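Bonds to make, bonds to break: we put them on the board with their atom labels, `C[C:3](C)=[N+:5]=[N-:7].CN(C)[C:8]#[N:4]>>CN(C)[C:8]1=[N:4][N:7]=[N:5][C:3]1(C)C`. Reading from left to right, C3-C8 forms and N7-N4 forms. These two new bonds tie the two molecules to each other at both ends. C3, C8, N4, N7 and N5 make up a ring of five atoms in the drawn product. C3-N5 drops to a single bond. C8-N4 is drawn triple on the left and double on the right. C3 carries its two methyl groups on both sides of the arrow, and C8 carries its dimethylamino group on both sides too.

As drawn, from left to right, this step is a 1,3-dipolar cycloaddition of a diazo compound to a cyano group.

Now let us stand back from the drawing and ask what we mean when we say "the barrier" of this step. We have one saddle point to talk about. How high does it stand? Counted from where, and in which kind of energy? How far does that height move when we keep the structures and change only the method? And where does the step lead? We leave all of these open for the moment and take them in turn.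

We begin by fixing our terms: unless the sentence names something else, read every energy as electronic energy at ωB97M-V/def2-TZVP on geometries from B3LYP-D3(BJ)/def2-SVP in the gas phase and every barrier as measured from the separated molecules. On that footing the saddle point comes out with a barrier of 20.6 kcal/mol above the separated molecules, in electronic energy at ωB97M-V/def2-TZVP//B3LYP-D3(BJ)/def2-SVP in the gas phase.

Now we hold the geometries still and let only the method for the energy change. Level after level on the same structures (the saddle point and the minima on both sides, from B3LYP-D3(BJ)/def2-SVP), the barrier in electronic energy above the separated molecules in the gas phase reads 18.3 kcal/mol at B3LYP-D3(BJ)/def2-SVP, 20.8 kcal/mol at M06-2X/6-311+G(d,p), 19.7 kcal/mol at M06-2X/6-31G(d), 23.0 kcal/mol at M06-2X/def2-TZVP and 20.6 kcal/mol at ωB97M-V/def2-TZVP.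

We line up three of these entries, one at a time, against the level that supplied the geometries. From B3LYP-D3(BJ)/def2-SVP to M06-2X/6-31G(d)//B3LYP-D3(BJ)/def2-SVP the barrier, counted from the separated molecules, rises by 1.4 kcal/mol; both barriers are in electronic energy in the gas phase. We keep the same saddle point and take the next pair. From B3LYP-D3(BJ)/def2-SVP to M06-2X/6-311+G(d,p)//B3LYP-D3(BJ)/def2-SVP the barrier, counted from the separated molecules, rises by 2.5 kcal/mol; both barriers are in electronic energy in the gas phase. One pair remains on the board. From B3LYP-D3(BJ)/def2-SVP to M06-2X/def2-TZVP//B3LYP-D3(BJ)/def2-SVP the barrier, counted from the separated molecules, rises by 4.7 kcal/mol; both barriers are in electronic energy in the gas phase.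

That leaves our last question, the far end of the path, where the five-membered ring stands closed. The step has a -18.5 kcal/mol reaction energy between the minima at the two ends of the path, in electronic energy at B3LYP-D3(BJ)/def2-SVP in the gas phase. The calculation also finds a -24.3 kcal/mol reaction energy between the minima at the two ends of the path, in electronic energy at ωB97M-V/def2-TZVP//B3LYP-D3(BJ)/def2-SVP in the gas phase.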